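Two groups sit on one quaternary carbon of the reactant in `C[C@:8]1(c2ccccc2Cl)[CH2:1][C:3](=O)[O:9]1>>C[C:8](c1ccccc1Cl)=[CH2:1].O=[C:3]=[O:9]`: a methyl group and a phenyl ring that carries chlorine on the carbon next to its point of attachment. As drawn, from left to right, this step is a loss of carbon dioxide from a beta-lactone ([2+2] cycloreversion to an alkene). The reactant `C[C@:8]1(c2ccccc2Cl)[CH2:1][C:3](=O)[O:9]1` is built on a four-membered ring of three carbons and one oxygen. That quaternary carbon is C8, the one stereocentre of the molecule as drawn, and it is bonded to the methyl group, the aryl ring, the methylene carbon C1 and the ring oxygen O9. C1 bears two hydrogens and has C3 as its other ring neighbour. C3 is the carbonyl carbon, with one oxygen outside the ring and O9 inside it, and C3 and O9 make up the ester linkage of the ring. The chlorine lies on the aryl ring, away from the ring bonds that change, and neither C1 nor C3 carries a substituent beyond those already named. Two bonds break, C1-C3 and C8-O9, and they stand on opposite sides of the four-membered ring. The other two ring bonds remain. C1-C8 rises to a double bond, which makes `[CH2:1]=[C:8](C)c1ccccc1Cl` an alkene with a methylene end at C1 and with the methyl group and the aryl ring on C8, now no stereocentre. O9-C3 rises to a double bond, and C3 in `O=C=O` bears two doubly bonded oxygens. No hydrogen changes its carbon in the structures as drawn. Geometries from B3LYP-D3(BJ)/def2-SVP; on them electronic energies in the gas phase, barriers from the reactant at its lowest located minimum. From M06-2X/def2-TZVP to ωB97M-V/def2-TZVP this step's barrier goes from 41.6 kcal/mol to 40.9 kcal/mol: by -0.7 kcal/mol. The class's own record, 167 steps computed alike: a median move of -0.6 kcal/mol, eight of ten from -1.2 kcal/mol to 0.0 kcal/mol: this step lies inside that span. What to allow for on a next step of this class computed alike: 0.6 kcal/mol around the barrier at M06-2X/def2-TZVP with the class's median added, as in eight of ten or more of these steps. For this step the sum is 41.0 kcal/mol and the barrier at ωB97M-V/def2-TZVP 40.9 kcal/mol: 0.1 kcal/mol apart, within the allowance; without the median added the miss is 0.7 kcal/mol; this step is itself among the 167 steps counted.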